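The reactant `CO[C:2]1=[N:7][C@@H:1](Br)[CH2:4]1` is a four-membered ring with one nitrogen in it. C2 carries a methoxy group and stands in a double bond to N7. N7 has no hydrogen and links C2 with C1. C1 carries a bromine and one hydrogen and is the stereocentre of the ring. C4 is a methylene group, and it links C1 with C2.

The step as drawn is `CO[C:2]1=[N:7][C@@H:1](Br)[CH2:4]1>>CO[C:2](/[N:7]=[CH:1]\Br)=[CH2:4]`. Going across the arrow, C4-C1 breaks, C4-C2 rises to a double bond, N7-C1 rises to a double bond, and C2-N7 drops to a single bond. The methoxy group stays on C2 and the bromine stays on C1. C4 keeps its two hydrogens and C1 keeps its one, so no hydrogen moves anywhere in this step. On the right, C4 is a terminal methylene group on C2.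

The step drawn here, read from left to right, is a four-electron ring opening of a 1-azetine.

One bond breaks and three others change their order, and every one of these four bonds belongs to the ring of the reactant. The bond from C2 to the methoxy oxygen and the bond from C1 to the bromine stand off that list. Throughout, barriers are counted from the minimum at the reactant end of the path; unless something else is named they are given in electronic energy, in the gas phase, at B3LYP-D3(BJ)/def2-SVP. For the bonds, the bond orders are of Wiberg's kind, in the IAO basis.

The atoms to look at are C4 and C1. 1% into the stretch of the path in which the bonds change, the electronic energy at B3LYP-D3(BJ)/def2-SVP in the gas phase stands at 14.2 kcal/mol above the minimum at the reactant end of the path; C4-C1 is 1.72 Å long (bond order 0.94).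

How high does the path climb from the reactant end? The computed height is a barrier of 42.4 kcal/mol in electronic energy above the minimum at the reactant end of the path at B3LYP-D3(BJ)/def2-SVP in the gas phase. Beside it stands a barrier of 47.5 kcal/mol in electronic energy above the minimum at the reactant end of the path at ωB97M-V/def2-TZVP//B3LYP-D3(BJ)/def2-SVP in the gas phase.

Where does the transition state lie? The transition state comes at 57% of the stretch of the path in which the bonds change. Judged by how far the bond changes have come, the transition state is central.

How many stages does the path have? The path has a single stage.

Where along the stretch does the breaking bond reach the midpoint of its change? C4-C1 is half changed at 55% of the stretch of the path in which the bonds change.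

At the transition state the atoms to look at are again C4 and C1. 57% into the stretch of the path in which the bonds change, the electronic energy at B3LYP-D3(BJ)/def2-SVP in the gas phase stands at 42.4 kcal/mol above the minimum at the reactant end of the path; C4-C1 is 2.21 Å long (bond order 0.52). The point at 57% of that stretch is not the path's end: its energy stands 39.8 kcal/mol above the minimum at the product end of the path. The calculation gives a reaction energy of 2.6 kcal/mol in electronic energy between the minima at the two ends of the path at B3LYP-D3(BJ)/def2-SVP in the gas phase. This step's reaction energy is better taken from ωB97M-V/def2-TZVP, which on the same geometries gives +10.2 kcal/mol.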